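What could the forecaster see, and what could it not? It had the reaction as drawn, `C[C:7](C)=[N+:8]=[N-:6].CC(=O)OC[C:5]#[C:4]C>>CC(=O)OC[C:5]1=[C:4](C)[N:6]=[N:8][C:7]1(C)C`, with the bonds that change. The step drawn here, read from left to right, is a 1,3-dipolar cycloaddition of a diazo compound to an alkyne. Partner A is `C[C:7](C)=[N+:8]=[N-:6]`, which bears N6, C7 and N8, and partner B is `C[C:4]#[C:5]COC(C)=O`, which bears C4 and C5. C7 carries two methyl groups, C4 carries one methyl group, and C5 carries the methylene that leads to the ester oxygen. The new bonds C7-C5 and N6-C4 close a ring of five atoms, C7-N8 drops to a single bond, and the triple bond C5-C4 is drawn as a double bond in the ring. The forecaster had no energy, no length and no bond order. Those have to come from the calculation.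

What can be argued from the drawing alone? The forecaster reasoned that the two methyl groups on C7 raised the energy of its filled orbital and made it the nucleophilic end. It expected C7-C5 to be the shorter forming bond at the transition state and N6-C4 the longer one. It thought that the methyl groups would also lengthen C7-C5 somewhat. For the height of the barrier, the forecaster judged that neither partner was strongly polarised. It reasoned that the joining of two molecules would add an entropic penalty on top of the electronic barrier. It concluded that these two terms would fix the free energy barrier. The forecaster reasoned that both forming bonds would still be long at the transition state and that the alkyne and the diazo unit would still be close to their starting shapes. It concluded that the transition state would sit early on the path.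

The sceptic's first question comes before any of that: does anything stand between the two ends? The path has a single stage. Then the geometry of the saddle point has to be known. The optimised structure has C7-C5 at 2.30 Å at the transition state. The forecast of 2.25 Å for C7-C5 came out 0.05 Å too short, which counts as a hit. The same structure has N6-C4 at 2.32 Å. The forecast of 2.45 Å for N6-C4 came out 0.13 Å too long, which counts as a hit. And where do these two bonds finish? The ring has C7-C5 at 1.51 Å at the product end of the path and N6-C4 at 1.44 Å.

Next, the energies, which need a convention: what follows is free energy (harmonic, 1 atm) at ωB97M-V/def2-TZVP on geometries from B3LYP-D3(BJ)/def2-SVP in the gas phase, with each barrier counted from the separated molecules, wherever nothing else is named. What does the whole step deliver? The calculation arrives at a reaction energy that comes to -41.8 kcal/mol in free energy (harmonic, 1 atm) between the separate, relaxed molecules of the two sides at ωB97M-V/def2-TZVP//B3LYP-D3(BJ)/def2-SVP in the gas phase. Which pairing of frontier orbitals lies closer? The gap from the HOMO of partner A to the LUMO of partner B at B3LYP-D3(BJ)/def2-SVP, 5.6 eV, is smaller than the gap from the HOMO of partner B to the LUMO of partner A at B3LYP-D3(BJ)/def2-SVP, 6.0 eV. Where does charge go on the way up? For that, the bond orders are of Wiberg's kind, in the IAO basis and the charges are IAO charges, at B3LYP-D3(BJ)/def2-SVP. Partner A has given up 0.12 e of charge at the transition state, and partner B has taken up 0.12 e of charge at the transition state. What does the electronic climb consist of? The 15.1 kcal/mol of electronic energy to distort partner A, the 11.4 kcal/mol of electronic energy to distort partner B and the electronic interaction energy of -17.3 kcal/mol between them add up to the barrier of 9.2 kcal/mol in electronic energy above the separated molecules at B3LYP-D3(BJ)/def2-SVP in the gas phase. How high, then, is the barrier in free energy? Level after level on the same structures (the saddle point and the minima on both sides, from B3LYP-D3(BJ)/def2-SVP), the barrier in free energy (harmonic, 1 atm) above the separated molecules in the gas phase reads 24.4 kcal/mol at B3LYP-D3(BJ)/def2-SVP, 27.4 kcal/mol at M06-2X/6-311+G(d,p), 28.2 kcal/mol at ωB97X-D/6-311+G(d,p), 30.3 kcal/mol at ωB97X-D/def2-TZVP and 27.7 kcal/mol at ωB97M-V/def2-TZVP. On the height itself, the blind forecast of 29.0 kcal/mol for the barrier in free energy (harmonic, 1 atm) above the separated molecules at ωB97M-V/def2-TZVP//B3LYP-D3(BJ)/def2-SVP in the gas phase came out 1.3 kcal/mol too high, which counts as a hit.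

One question remains: how far have the bonds come at the saddle point? The forming bonds appear as C7-C5 with a bond order of 0.26 at the transition state and N6-C4 with a bond order of 0.24. Inside the partners the structure has C7-N8 with a bond order of 1.30, C5-C4 with a bond order of 2.50 and N8-N6 with a bond order of 2.27. C7-C5 has made 27% of its change in bond order, and N6-C4 has made 22% of its change in bond order. On average the two forming bonds stand at 24% of their change in bond order. The blind forecast that the transition state would be early holds: this is an early transition state.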